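The bonds to be made and those to be broken are read from the labels of the reaction as drawn: `C=C[CH:6]=[C:7]=O.CCO[CH:8]=[CH2:1]>>C=C[C@H:6]1[C:7](=O)[CH2:1][C@@H:8]1OCC`. The step drawn here, read from left to right, is a [2+2] cycloaddition of a ketene with an alkene to a cyclobutanone. Two bonds form, C6-C8 and C7-C1, and no bond breaks outright: no atom leaves either molecule, and every atom on the left of the arrow stands in the product. In the ketene, `C=C[CH:6]=[C:7]=O`, C7 stands between two double bonds, one to C6 and one to its oxygen, and carries nothing else. C6 bears one hydrogen and a vinyl group, whose own double bond carries no label and is drawn unchanged on both sides of the arrow. The alkene, `CCO[CH:8]=[CH2:1]`, is ethyl vinyl ether: C8 bears one hydrogen and the ethoxy group, attached through its oxygen, and C1 is a methylene end with two hydrogens. The labels fix the pairing of the atoms: C6 is joined to C8, the carbon that bears the ether oxygen, and C7 is joined to the methylene end C1. C6-C7 drops to a single bond. C1-C8 drops to a single bond as well, while the double bond from C7 to its oxygen stays in place. New in the product, `C=C[C@H:6]1[C:7](=O)[CH2:1][C@@H:8]1OCC`, is a four-membered ring of C6, C7, C1 and C8, with the carbonyl group at C7, the vinyl group on C6 and the ethoxy group on C8, and C6 and C8 are each drawn with a defined configuration. Both barriers are electronic energies in the gas phase, counted from the separated molecules, on geometries from B3LYP-D3(BJ)/def2-SVP. 10.0 kcal/mol at B3LYP-D3(BJ)/def2-SVP, 16.4 kcal/mol at ωB97M-V/def2-TZVP: this step's barrier moves by +6.4 kcal/mol between the two. That move has a median of +5.5 kcal/mol in its class (86 steps computed alike) and runs from +4.8 kcal/mol to +6.7 kcal/mol in eight of ten: this step lies inside that span. Add the class's median to a barrier at B3LYP-D3(BJ)/def2-SVP: in eight of ten or more of these steps the sum lay within 1.2 kcal/mol of the barrier at ωB97M-V/def2-TZVP; on a next step of the class allow for as much. Held against this step: the sum, 15.5 kcal/mol, lies 0.9 kcal/mol from the barrier at ωB97M-V/def2-TZVP, 16.4 kcal/mol: inside the allowance.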